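The bonds to be made and broken stand in the labels of `C/[N:9]=[N+:8](\C)[N-:7]C(=O)C(F)(F)F.C[C:2](C)=[CH2:4]>>C[N:9]1[N:8](C)[N:7](C(=O)C(F)(F)F)[CH2:4][C:2]1(C)C`: N9-C2 forms, N7-C4 forms, N9-N8 drops to a single bond, and C2-C4 drops to a single bond.

As drawn, from left to right, this step is a 1,3-dipolar cycloaddition of an azimine to an alkene.

What is the azimine? It is `C/[N:9]=[N+:8](\C)[N-:7]C(=O)C(F)(F)F`, an open chain of three nitrogens, N9, N8 and N7. N9 carries a methyl group and is joined to N8 by a double bond. N8 carries the formal positive charge and a second methyl group. N7 carries the formal negative charge and a trifluoroacetyl group, attached through its carbonyl carbon, and that carbonyl carbon in turn bears the trifluoromethyl group.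

What is the alkene? It is `[CH2:4]=[C:2](C)C`, and its two reacting atoms differ as drawn. C2 carries two methyl groups. C4 is a methylene end with two hydrogens.

Which atom meets which? The two ends of the nitrogen chain are the atoms that take up carbon: N9 meets the dimethyl-bearing C2, and N7 meets the methylene C4. N8 stands between them and takes up no new partner. The methyl groups and the trifluoroacetyl group appear on neither list of changing bonds.

What is new in the product? `C[N:8]1[N:7](C(=O)C(F)(F)F)[CH2:4][C:2](C)(C)[N:9]1C` is a five-membered ring of N9, N8, N7, C4 and C2, with no formal charges. C2 now bears N9, C4 and its two methyl groups. C4 bears C2, N7 and two hydrogens. N9 bears N8, C2 and its methyl group. N7 bears N8, C4 and the trifluoroacetyl group.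

Counted from the separated molecules: electronic energies, gas phase, geometries from B3LYP-D3(BJ)/def2-SVP throughout. This step's barrier is 6.4 kcal/mol at B3LYP-D3(BJ)/def2-SVP and 13.4 kcal/mol at B3LYP-D3(BJ)/def2-TZVP: it moves by +7.0 kcal/mol. Over 154 steps of the class, computed alike, that change has a median of +6.4 kcal/mol; its middle eight tenths run from +4.5 kcal/mol to +7.8 kcal/mol: this step lies inside that span. In eight of ten or more of these steps the class's median, added to the barrier at B3LYP-D3(BJ)/def2-SVP, gave the barrier at B3LYP-D3(BJ)/def2-TZVP to within 1.9 kcal/mol: on a next step of the class computed alike allow for that much. Held against this step: the sum, 12.8 kcal/mol, lies 0.6 kcal/mol from the barrier at B3LYP-D3(BJ)/def2-TZVP, 13.4 kcal/mol: inside the allowance.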